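`F[C:2]1=[CH:6][CH2:4][N:5]=[N:7][C@H:3]1c1ccccc1`

C4-N5 and C3-N7 have to break in `F[C:2]1=[CH:6][CH2:4][N:5]=[N:7][C@H:3]1c1ccccc1>>F/[C:2]([CH:6]=[CH2:4])=[CH:3]\c1ccccc1.[N:5]#[N:7]`. The step drawn here, read from left to right, is a retro-Diels-Alder loss of dinitrogen from a 3,6-dihydropyridazine to a diene. Notes on the left side: one molecule, a six-membered ring of four carbons and two nitrogens, with one double bond between the two nitrogens and one between two of the carbons. Notes on the right side: two molecules, an open-chain diene carrying a fluorine and a phenyl group, and dinitrogen. The two breaks open the ring, and N5 and N7 end up as a molecule of their own. The right side has no bond between a new pair of atoms: every pair bonded there is already bonded on the left. The changes among those pairs are changes of drawn order. C4-C6 rises to a double bond, and C2-C3 rises to a double bond. C6-C2 drops to a single bond. N5-N7 rises to a triple bond. C4, C6, C2 and C3 make up the diene chain, in that sequence. Now the substituents. C3 carries the phenyl group and one hydrogen, and it is a stereocentre on the left. On the right, C3 is an alkene carbon, and its phenyl group is drawn cis to the fluorine on C2. C4 is a ring methylene on the left and the terminal methylene of the diene on the right. Each reaction energy is the difference between the separate, relaxed molecules of the two sides: what the product side has, less what the reactant side has; the class is one in which one molecule becomes two; energies, geometries and harmonic frequencies alike come from B3LYP-D3(BJ)/def2-SVP, gas phase. This step's reaction energy: -39.6 kcal/mol in electronic energy, -43.3 kcal/mol with zero-point energy; the correction is -3.7 kcal/mol. Every vibration keeps some energy even at absolute zero, its zero-point energy; where one molecule splits, some of its vibrations turn into translation and rotation of the two parts, which takes from the product side's zero-point energy. For the 8,144 computed steps of whatever class in which one molecule becomes two, the largest with 24 non-hydrogen atoms, -3.8 kcal/mol is the median correction, and from -5.0 kcal/mol to -2.4 kcal/mol lie four in five; for a step whose class is not counted, that gives: electronic reaction energy less 3.8 kcal/mol, margin 1.4 kcal/mol. Counting this class alone, 345 steps give a median correction of -4.0 kcal/mol, four in five between -4.3 kcal/mol and -3.7 kcal/mol; this step's own correction lies at the upper end of that range. The class's rule gives a further step's reaction energy with zero-point energy as its electronic reaction energy less 4.0 kcal/mol, give or take 0.3 kcal/mol, as far as that range reaches from the median; neither margin says how accurate a reaction energy is at this level: each measures the spread of the correction. The coarser rule, worked on this step, gives -43.4 kcal/mol where the calculation has -43.3 kcal/mol: 0.1 kcal/mol apart, inside the coarser rule's margin of 1.4 kcal/mol. Worked with the class's median, -39.6 kcal/mol less 4.0 kcal/mol comes to -43.6 kcal/mol, 0.3 kcal/mol from the computed -43.3 kcal/mol, inside the class's margin of 0.3 kcal/mol; the nearer estimate is the coarser one.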